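`CC(=O)OC[N+:3]([C-:6](C)[CH:2]=[CH2:9])=[CH2:4]`

Both reactions start from the same reacting chain. N3 carries a positive formal charge and is double-bonded to the methylene end C4. N3 is also bonded to C6, which bears the negative formal charge, a methyl group and the vinyl group made of C2 and C9. Here are the two reactions as drawn: `CC(=O)OC[N+:3]([C-:6](C)[CH:2]=[CH2:9])=[CH2:4]>>CC(=O)OC[N:3]1[C:6](C)=[CH:2][CH2:9][CH2:4]1` and `C[Si](C)(C)C[N+:3]([C-:6](C)[CH:2]=[CH2:9])=[CH2:4]>>C[Si](C)(C)C[N:3]1[C:6](C)=[CH:2][CH2:9][CH2:4]1`. In both, C4-C9 forms and a ring closes through N3. C6-C2 rises to a double bond, N3-C4 drops to a single bond, and C2-C9 drops to a single bond.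

What differs? Only the group on N3: acetoxymethyl in the one reaction, (trimethylsilyl)methyl in the other. N3 neither gains nor loses a bond, but it stands next to C4, the atom that takes the new bond. The atoms of the group itself are untouched in the drawing. Three questions are open. How high is the barrier in each member? How long is the new bond at each transition state? Where does each step end?

The barrier comes first. What follows is electronic energy at ωB97M-V/def2-TZVP on geometries from B3LYP-D3(BJ)/def2-SVP in the gas phase, with each barrier counted from the reactant at its lowest located minimum, wherever nothing else is named. In the calculation, from the (trimethylsilyl)methyl member to the acetoxymethyl member the barrier in electronic energy above the reactant at its lowest located minimum at ωB97M-V/def2-TZVP//B3LYP-D3(BJ)/def2-SVP in the gas phase goes down by 2.4 kcal/mol, from 11.3 kcal/mol to 8.9 kcal/mol. The method behind the geometries gives a second comparison: the barrier in electronic energy above the reactant at its lowest located minimum at B3LYP-D3(BJ)/def2-SVP in the gas phase for the acetoxymethyl member, 10.1 kcal/mol, is lower than that for the (trimethylsilyl)methyl member, 12.9 kcal/mol.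

Now the transition state of each member. The bond orders are of Wiberg's kind, in the IAO basis, at B3LYP-D3(BJ)/def2-SVP. As for the place on the path, the transition state is early in both members. C4-C9 is the one bond that forms, and C4 is the carbon beside the substituted N3. How long is that bond at each saddle point? In the optimised structures, C4-C9 at the transition state of the (trimethylsilyl)methyl member, 2.45 Å, is shorter than that bond at the transition state of the acetoxymethyl member, 2.54 Å.

Where does each step end? Each ends at a ring in which N3 keeps its group and C6 keeps its methyl group: `CC(=O)OCN1CCC=C1C` and `CC1=CCCN1C[Si](C)(C)C`. As computed, the reaction energy in electronic energy between the reactant and the product, each at its lowest located minimum at ωB97M-V/def2-TZVP//B3LYP-D3(BJ)/def2-SVP in the gas phase for the (trimethylsilyl)methyl member, -43.5 kcal/mol, is higher than that for the acetoxymethyl member, -52.4 kcal/mol.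

And the distance at the transition state: does it go along with the barrier in this pair?

In this pair the lower barrier in electronic energy above the reactant at its lowest located minimum at ωB97M-V/def2-TZVP//B3LYP-D3(BJ)/def2-SVP in the gas phase goes with the longer C4-C9 distance at the transition state.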